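Which bonds have to be made and broken in `C[C:7](=[O:5])[N-:3][N+:4]#[C:2]c1ccccn1>>C[c:7]1[o:5][c:2](-c2ccccn2)[n:4][n:3]1`?

As drawn, from left to right, this step is a ring closure of an N-acyl nitrile imine to a 1,3,4-oxadiazole.

No bond breaks in this step. One new bond is needed, C2-O5, and three others change order: N3-C7, C2-N4 and C7-O5. The nitrogen-nitrogen bond is present on both sides of the arrow.

What does the reactant look like? In `C[C:7](=[O:5])[N-:3][N+:4]#[C:2]c1ccccn1`, five labelled atoms form an open chain, with O5 at one end and C2 at the other. O5 is joined to C7 by a double bond, C7 is joined to N3 by a single bond, and N3 is joined to N4. N4 is joined to C2 by a triple bond.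

Which charges does it carry? As drawn, N3 bears a negative formal charge and N4 a positive one. The molecule as a whole is neutral.

What sits on the chain beyond these atoms? C7 carries a methyl group, which makes the left end of the chain an acetyl group on N3. C2 carries a six-membered pyridine ring, joined through the carbon next to the ring nitrogen. That ring nitrogen is bonded to none of the labelled atoms.

What happens to the chain? O5 attacks C2, and the two ends of the chain are joined. C7-O5 drops to a single bond. N3-C7 rises to a double bond. C2-N4 drops from a triple bond to a double bond.

What is new in the product? `C[c:7]1[n:3][n:4][c:2](-c2ccccn2)[o:5]1` has a five-membered ring, closed by C2-O5, that holds one oxygen and two nitrogens. Both formal charges are gone, C7 keeps its methyl group and C2 keeps its pyridine ring.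

Both barriers count from the reactant at its lowest located minimum, at B3LYP-D3(BJ)/def2-SVP in the gas phase, with geometries and harmonic frequencies of that level; in this class one molecule passes through the saddle point. Vibrations keep half a quantum each even at absolute zero: the zero-point energy; its change on the way to the saddle point goes into the barrier. This reaction's barrier: 6.4 kcal/mol in electronic energy, 6.1 kcal/mol with zero-point energy; the correction is -0.3 kcal/mol. In the 97 reactions counted for this class the median correction is -0.4 kcal/mol, four in five from -0.5 kcal/mol to -0.3 kcal/mol. For a further reaction of the class: its electronic barrier less 0.4 kcal/mol, margin 0.1 kcal/mol: enough in at least four of five counted reactions. What the median correction gives here, 6.0 kcal/mol, misses the computed 6.1 kcal/mol by 0.1 kcal/mol: inside the margin.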